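`C/[CH:4]=[N:8]/[C:1](N)(O)[CH2:9]C`

In the reactant as drawn, C1 carries an amino group, a hydroxyl group, the imine nitrogen N8 and C9, the methylene carbon of an ethyl group, while C4 carries a methyl group and the hydrogen H4 and is joined to N8 by a double bond. The reaction is `C/[CH:4]=[N:8]/[C:1](N)(O)[CH2:9]C>>C[C-:4]=[N+:8]=[C:1](N)O.C[CH3:9]`. The steps of its class are taken from two public data sets and computed anew: those in which the same pattern of bonds between the same elements forms, breaks and changes in order. The reactant is a single neutral open-chain imine, and neither side of the reaction contains a ring. Two bonds break, one forms, and one changes its order. The C4-H4 bond breaks, and the C1-C9 bond breaks. H4 passes from C4 to C9, and the C9-H4 bond forms. In the reactant, these two carbon atoms are linked through the chain C4, N8, C1, C9, and the hydrogen is the one atom that transfers between them. The C1-N8 bond rises to a double bond, and the carbon-nitrogen double bond at C4 stays double as drawn. The amino and hydroxyl groups on C1, the methyl group on C4 and the methyl end of the ethyl group take part in none of these bond changes. New in `C[C-:4]=[N+:8]=[C:1](N)O` are the formal charges and the second double bond at nitrogen: C4 bears the methyl group and a formal negative charge, N8 bears a formal positive charge between two double bonds, and C1 bears the amino and hydroxyl groups. The two formal charges cancel, and this product is neutral overall. The other product is ethane, `C[CH3:9]`, in which C9 now bears the former H4. Barriers from the minimum at the reactant end of the path, in electronic energy, in the gas phase, on geometries optimised at B3LYP-D3(BJ)/def2-SVP. This step's barrier is 78.2 kcal/mol at M06-2X/def2-TZVP and 77.6 kcal/mol at ωB97M-V/def2-TZVP: it moves by -0.6 kcal/mol. That move has a median of +0.3 kcal/mol in its class (48 steps computed alike) and runs from -0.4 kcal/mol to +1.1 kcal/mol in eight of ten: this step lies under the lower end of that span. Between M06-2X/def2-TZVP and ωB97M-V/def2-TZVP the class's median move is small, +0.3 kcal/mol: on a next step of this class computed alike it is the allowance that counts: 0.8 kcal/mol around the barrier at M06-2X/def2-TZVP with the median added, as in eight of ten or more of these steps. For this step the sum did not come within the allowance: 78.5 kcal/mol, 0.9 kcal/mol from its barrier at ωB97M-V/def2-TZVP; without the median added the miss is 0.6 kcal/mol; this step is one of the 48 steps counted.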